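Notes on one swapped group, for later. The ylide `CC/[CH:8]=[N+:3](/C)[CH2-:2]` carries a methyl group on N3, a bare methylene end at C2 and an ethyl group on its other end, C8. The alkyne `CO[C:1]#[CH:5]` has a methoxy group on C1 and a hydrogen on C5. In the other member the alkyne is `C1CC1[C:1]#[CH:5]`, with a cyclopropyl group on C1 and the ylide unchanged. The methoxy reaction as drawn is `CC/[CH:8]=[N+:3](/C)[CH2-:2].CO[C:1]#[CH:5]>>CC[C@@H:8]1[N:3](C)[CH2:2][C:1](OC)=[CH:5]1`. The cyclopropyl reaction is drawn the same way: C2-C1 forms, C8-C5 forms, C8-N3 drops to a single bond, C1-C5 drops from a triple to a double bond, and a ring of five atoms closes. The varied group sits directly on C1, an atom that gains a new bond.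

From the structures alone the forecaster expected the ylide to be strongly electron-rich and to react best with an alkyne that would be no strong donor. The forecaster reasoned that the methoxy oxygen would push lone-pair density into the triple bond and make that alkyne a poorer acceptor. It also reasoned that conjugation with the triple bond would be partly lost in the transition state. The cyclopropyl group should be a much weaker donor with no lone pair to offer. It concluded that the cyclopropyl member should have the lower barrier, and it guessed a definite gap between the two.

Convention for these notes: unless something else is named, an energy here is an electronic energy at ωB97M-V/def2-TZVP on geometries from B3LYP-D3(BJ)/def2-SVP in the gas phase and a barrier is counted from the separated molecules. The blind forecast that the cyclopropyl member would have the lower barrier does not hold: the barrier in electronic energy above the separated molecules at ωB97M-V/def2-TZVP//B3LYP-D3(BJ)/def2-SVP in the gas phase for the methoxy member, 1.1 kcal/mol, is lower than that for the cyclopropyl member, 3.0 kcal/mol. As for the size, the blind forecast of 2.5 kcal/mol for the gap by which the cyclopropyl member would lie below the other, both barriers taken in electronic energy above the separated molecules at ωB97M-V/def2-TZVP//B3LYP-D3(BJ)/def2-SVP in the gas phase, came out 4.4 kcal/mol too large. Going from one group to the other, the barrier in electronic energy above the separated molecules at ωB97M-V/def2-TZVP//B3LYP-D3(BJ)/def2-SVP in the gas phase of the cyclopropyl member lies 1.9 kcal/mol above that of the methoxy member. A second look at the two barriers: the barrier in electronic energy above the separated molecules at B3LYP-D3(BJ)/def2-SVP in the gas phase for the methoxy member, -1.2 kcal/mol, is lower than that for the cyclopropyl member, 0.3 kcal/mol.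

Now the transition state of each member. Bond orders are Wiberg bond orders in the IAO basis, at B3LYP-D3(BJ)/def2-SVP. The group sits on C1. The bond to ask about next is C2-C1, the one that ends on the group's own atom. C2-C1 at the transition state of the cyclopropyl member, 2.53 Å, is longer than that bond at the transition state of the methoxy member, 2.45 Å. Then the bond at the hydrogen end of the alkyne, C8-C5. C8-C5 at the transition state of the cyclopropyl member, 2.49 Å, is shorter than that bond at the transition state of the methoxy member, 2.76 Å.

Set the two distances against each other inside the methoxy member: C8-C5 at the transition state of the methoxy member, 2.76 Å, is longer than C2-C1, 2.45 Å. Inside the cyclopropyl member, C2-C1 at the transition state of the cyclopropyl member, 2.53 Å, is longer than C8-C5, 2.49 Å.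

How far have the two forming bonds come? The mean share of their change in bond order that the two forming bonds have made at the transition state of the methoxy member, 14%, and that at the transition state of the cyclopropyl member, 19%, are about the same. Bond against bond, at the transition state of the methoxy member, C2-C1 and C8-C5 are about equally far along, and at the transition state of the cyclopropyl member, C8-C5 and C2-C1 are about equally far along. On the position along the path, the transition state is early in both members. How evenly do the two change? The synchronicity at the transition state of the methoxy member, 0.85, is smaller than that at the transition state of the cyclopropyl member, 0.98.

Where does the step end? The reaction energy in electronic energy between the separate, relaxed molecules of the two sides at ωB97M-V/def2-TZVP//B3LYP-D3(BJ)/def2-SVP in the gas phase for the methoxy member, -96.5 kcal/mol, is lower than that for the cyclopropyl member, -85.4 kcal/mol.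

Does the C8-C5 distance at the transition state go along with the barrier here?

In this pair the lower barrier in electronic energy above the separated molecules at ωB97M-V/def2-TZVP//B3LYP-D3(BJ)/def2-SVP in the gas phase goes with the longer C8-C5 distance at the transition state.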